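Which of the two new bonds in this step comes first, and how high is the barrier?

Let's begin with the drawing, and read it slowly: `O=[C:6]=[C:5](F)F.COC(C[C:9]#[CH:7])OC>>COC(C[C:9]1=[CH:7][C:5](F)(F)[C:6]1=O)OC`. In the left-hand molecule, C5 carries two fluorines and is doubly bonded to C6, and C6 in turn is doubly bonded to an oxygen. In the other molecule, C7 is the end of a triple bond and carries one hydrogen. C9, the other end, carries a methylene group, and that methylene leads on to a carbon with two methoxy groups. Partner A is `O=[C:6]=[C:5](F)F`, which bears C5 and C6, and partner B is `[CH:7]#[C:9]CC(OC)OC`, which bears C7 and C9.

As drawn, from left to right, this step is a [2+2] cycloaddition of a ketene with an alkyne to a cyclobutenone.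

Now compare the two sides. Two bonds form, C5-C7 and C6-C9. C5-C6 drops to a single bond, and the triple bond C9-C7 ends as a double bond. The product has a four-membered ring. Two questions are open at this stage. Which of the new bonds leads, and which partner gives electrons?

Go straight to the transition state, which has lengths of 2.71 Å for C5-C7 and 1.93 Å for C6-C9 at the transition state. For comparison, the path finishes with a C6-C9 distance of 1.50 Å at the product end of the path and a C5-C7 distance of 1.51 Å. To judge the progress of each bond we need a yardstick: charges are IAO charges and bond orders are Wiberg bond orders in the IAO basis, at B3LYP-D3(BJ)/def2-SVP. How far has each bond come? The bond order of C6-C9 at the transition state, 0.36, is larger than that of C5-C7, 0.10. Put as a share of the whole change, C6-C9 stands at 35% of its change in bond order at the transition state, and C5-C7 stands at 10% of its change in bond order. The two forming bonds have made 23% of their change in bond order on average, and the transition state is early.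

That brings us to your first question. Along the path C6-C9 changes before C5-C7. The path runs in two stages through a single transition state, with no minimum between them. The saddle point has a single imaginary frequency of 295i cm-1. C6-C9 makes up 96% of the stretching of the two forming bonds in the imaginary mode.

Next, the electrons. Partner B has given up 0.23 e of charge at the transition state, and partner A has taken up 0.23 e of charge at the transition state.

For the energies from here on, unless something else is named, barriers are counted from the separated molecules and given in electronic energy, in the gas phase, at ωB97M-V/def2-TZVP//B3LYP-D3(BJ)/def2-SVP. Start with the frontier orbitals of the two partners. The gap from the HOMO of partner B to the LUMO of partner A at B3LYP-D3(BJ)/def2-SVP, 4.5 eV, is smaller than the gap from the HOMO of partner A to the LUMO of partner B at B3LYP-D3(BJ)/def2-SVP, 7.7 eV.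

What does it cost to bend each partner into shape? The electronic distortion energy of partner B at B3LYP-D3(BJ)/def2-SVP in the gas phase, 3.2 kcal/mol, is smaller than that of partner A, 16.1 kcal/mol. The contact between the partners brings an electronic interaction energy of -16.8 kcal/mol between the two distorted partners at the transition state at B3LYP-D3(BJ)/def2-SVP in the gas phase.

Now your second question, the height of the climb. The calculation gives a barrier of 6.8 kcal/mol in electronic energy above the separated molecules at ωB97M-V/def2-TZVP//B3LYP-D3(BJ)/def2-SVP in the gas phase.

And where does the step end? It ends with a -74.5 kcal/mol reaction energy in electronic energy between the separate, relaxed molecules of the two sides at ωB97M-V/def2-TZVP//B3LYP-D3(BJ)/def2-SVP in the gas phase.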